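`O=[C:2]=[CH:3]F.c1ccc(CC[CH:8]=[O:6])cc1>>O=[C:2]1[C@H:3](F)[C@@H:8](CCc2ccccc2)[O:6]1`

`O=[C:2]=[CH:3]Cl.c1ccc(CC[CH:8]=[O:6])cc1>>O=[C:2]1[C@H:3](Cl)[C@@H:8](CCc2ccccc2)[O:6]1`

Each of the two reactions drawn here, read from left to right, is a [2+2] cycloaddition of a ketene with a carbonyl compound to a beta-lactone.

The fluoro member and the chloro member share one aldehyde partner and one ketene skeleton. In the aldehyde, the carbonyl carbon C8 is double-bonded to O6 and bears a hydrogen and a two-carbon chain that ends in a phenyl ring. In the ketene, the central carbon C2 is double-bonded to its own oxygen and to C3, and C3 bears one hydrogen. In both reactions two bonds form: C3-C8 joins the terminal ketene carbon to the aldehyde carbon, and C2-O6 joins the central ketene carbon to the aldehyde oxygen. C3-C2 drops to a single bond, C8-O6 drops to a single bond, and no bond breaks outright. The one group that is changed is the halogen on C3: fluorine in the fluoro member, chlorine in the chloro member. It sits directly on a reacting atom, the ketene carbon that gains the new bond C3-C8. Each product is a beta-lactone, a ring of four atoms with a carbonyl group, and its halogen and its phenyl-bearing chain stand on neighbouring ring carbons.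

The level and the medium stay the same throughout: B3LYP-D3(BJ)/def2-SVP, in the gas phase; the zero of both barriers is the separated molecules; at 1.0 kcal/mol or less a gap counts as too close to call; one set of geometries, from B3LYP-D3(BJ)/def2-SVP, serves both kinds of energy, and the harmonic frequencies come from there too; the zero-point-corrected energy is the electronic energy plus the zero-point energy of the harmonic vibrations.

The fluoro member comes to a barrier of 6.5 kcal/mol in electronic energy, the chloro member to one of 10.4 kcal/mol, a gap of 3.9 kcal/mol with the fluoro member as the lower.

In the zero-point-corrected energy, the fluoro member has a barrier of 8.4 kcal/mol and the chloro member one of 12.2 kcal/mol: the fluoro member has the lower barrier, by 3.8 kcal/mol.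

From electronic energy to the zero-point-corrected energy the fluoro member's barrier moves by +1.9 kcal/mol and the chloro member's by +1.8 kcal/mol; the gap between the two, counted as the chloro member's barrier less the fluoro member's, changes from +3.9 kcal/mol to +3.8 kcal/mol, by 0.1 kcal/mol.

With 461 pairs of 357 reactions of this class counted, 1.6 kcal/mol is the median size of a barrier's move and 0.1 kcal/mol that of a gap's; eight of ten gaps move by 0.3 kcal/mol or less; among the 338 pairs with a called gap in electronic energy the order is the same in the zero-point-corrected energy for 333, the other way round for none and too close to call for 5; this pair is one of those counted.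

With a further pair of the class in view, the estimate of the gap in the zero-point-corrected energy is the gap in electronic energy, to within 0.3 kcal/mol in eight cases of ten; the barriers themselves move at least twice as far: 1.6 kcal/mol in the median against 0.1 kcal/mol; none of these numbers says how accurate the harmonic treatment is.

This pair's gap moves by 0.1 kcal/mol, within the allowance of 0.3 kcal/mol; the order of the two holds, with the fluoro member the lower in electronic energy as in the zero-point-corrected energy.

How often such an estimate holds was counted on some computed cases of the class; for further cases it may hold less often.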